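`CC(=O)[CH:2]=[N+:6]=[N-:5].CCO[C:9](C)=[CH2:8]`

Two bonds have to be made: C2-C8 forms between the diazo carbon and the methylene end of the alkene, and N5-C9 forms between the terminal nitrogen of the diazo group and the alkene carbon that carries the substituents. Nothing is cut outright, as drawn: C2-N6 drops to a single bond, and C8-C9 drops to a single bond. N5 and N6 are drawn with a double bond between them on both sides of the arrow. The whole change is written `CC(=O)[CH:2]=[N+:6]=[N-:5].CCO[C:9](C)=[CH2:8]>>CCO[C@@:9]1(C)[N:5]=[N:6][C@@H:2](C(C)=O)[CH2:8]1`.

The diazo compound is `CC(=O)[CH:2]=[N+:6]=[N-:5]`, diazoacetone. C2 is its diazo carbon: it carries one hydrogen and an acetyl group, whose carbonyl carbon is bonded directly to C2. N6 is the central nitrogen, with the formal positive charge, and N5 the terminal one, with the formal negative charge.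

The alkene is `CCO[C:9](C)=[CH2:8]`, an enol ether. C8 is a bare methylene end with two hydrogens. C9 carries a methyl group and an ethoxy group, whose oxygen is bonded directly to C9.

The product is `CCO[C@@:9]1(C)[N:5]=[N:6][C@@H:2](C(C)=O)[CH2:8]1`, a neutral five-membered ring with two neighbouring nitrogens, a pyrazoline. Going round it, one meets C2, C8, C9, N5 and N6, and then C2 again. The acetyl group ends up on C2, which keeps its hydrogen and stands next to N6. C8 is now the ring methylene, with its two hydrogens, between the two substituted ring carbons. The methyl and ethoxy groups both end up on C9, which stands next to N5. C2 and C9 are stereocentres, each drawn with a defined configuration.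

A card of this reaction's class is counted over 55 reactions that we have computed ourselves, each with a path that joins its two ends; each is, as drawn, a 1,3-dipolar cycloaddition of a diazo compound to an alkene; all of them are computed here along the path that bonds the substituted carbon of the alkene to the nitrogen end of the dipole, pair a diazo compound with a 1,1-disubstituted alkene, and vary in the group on the diazo carbon and in the second group on the carbon that bears a methyl group. Energies are electronic energies at ωB97M-V/def2-TZVP//B3LYP-D3(BJ)/def2-SVP in the gas phase; a barrier counts from the separated molecules. The card's median barrier is 16.9 kcal/mol, and eight of ten of its barriers lie between 11.4 kcal/mol and 22.4 kcal/mol. Tried on its own members, each left out in turn, the median of the others misses the calculated barrier by 3.8 kcal/mol on the mean; 31% of these estimates lie within two kcal/mol. The card's estimate for this reaction, made without it, comes to 16.7 kcal/mol. Computed for this reaction itself, the barrier is 24.4 kcal/mol. That lies over the upper end of the span of the card's middle eight tenths. The estimate came out 7.7 kcal/mol too low, a miss larger than the card's mean error of 3.8 kcal/mol. At the saddle point, for C2-C8 eight of ten of the card's reactions have 2.11 Å to 2.24 Å, the card estimates 2.20 Å, and the calculation gives 2.19 Å; for N5-C9 eight of ten of the card's reactions have 2.21 Å to 2.47 Å, the card estimates 2.33 Å, and the calculation gives 2.28 Å. Judged by how far the bond changes have come, the transition state is early.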